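`[H]/N=C\[N+:5](N)=[C-:9]\[H].C#[CH:1]`

I need two new bonds, C9-H1 and C9-C1, and C1-H1 has to break. C9-N5 drops to a single bond in the same step. I start with the structures. In `[H]/[C-:9]=[N+:5](N)/C=N\[H]`, C9 carries one hydrogen and a formal negative charge. It is double-bonded to N5, which carries a formal positive charge. N5 also bears an amino group and a carbon of the imine arm. The partner is `C#[CH:1]`, where C1 holds H1 and a triple bond to the other carbon. The product is `[H]/N=C\[N:5](N)[CH2:9][C:1]#C`. I read it as follows: H1 has moved from C1 to C9, C9 is now bonded to both N5 and C1, and the triple bond survives. So C9 has entered the C1-H1 bond. At the saddle point, three of the four named atoms form a ring: C9, C1 and H1. C9-N5 lies outside that ring.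

The saddle point and the minima on both sides were optimised at B3LYP-D3(BJ)/def2-SVP. Every other level here is a single point on those geometries. Two questions are open. How high is this saddle point? How far does the number differ from level to level? I fix the convention now: the level is B3LYP-D3(BJ)/def2-SVP in the gas phase and the energies are given in electronic energy, unless something else is named; a barrier is counted from the separated molecules. My reference figure is a barrier in electronic energy above the separated molecules at B3LYP-D3(BJ)/def2-SVP in the gas phase that comes to 16.1 kcal/mol.

Now the other levels, one at a time. I take the level with the same basis set next. That gives a barrier in electronic energy above the separated molecules at B3LYP/def2-SVP//B3LYP-D3(BJ)/def2-SVP in the gas phase that comes to 19.7 kcal/mol. I move on to the two levels with the triple-zeta basis set. The calculation arrives at a barrier in electronic energy above the separated molecules at M06-2X/def2-TZVP//B3LYP-D3(BJ)/def2-SVP in the gas phase that comes to 23.4 kcal/mol. The remaining single point yields a barrier in electronic energy above the separated molecules at ωB97M-V/def2-TZVP//B3LYP-D3(BJ)/def2-SVP in the gas phase that comes to 23.1 kcal/mol.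

I have all the barriers, so I set each against the reference, in the same order. Going from B3LYP-D3(BJ)/def2-SVP to B3LYP/def2-SVP//B3LYP-D3(BJ)/def2-SVP, in electronic energy in the gas phase, raises the barrier, counted from the separated molecules, by 3.6 kcal/mol. I write down the second shift: going from B3LYP-D3(BJ)/def2-SVP to M06-2X/def2-TZVP//B3LYP-D3(BJ)/def2-SVP, in electronic energy in the gas phase, raises the barrier, counted from the separated molecules, by 7.3 kcal/mol. One shift remains: going from B3LYP-D3(BJ)/def2-SVP to ωB97M-V/def2-TZVP//B3LYP-D3(BJ)/def2-SVP, in electronic energy in the gas phase, raises the barrier, counted from the separated molecules, by 7.0 kcal/mol.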